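In `Clc1ccc(/[CH:7]=[S+:4]/[O-:1])cc1.N#CC[C:9]#[CH:6]>>N#CC[C:9]1=[CH:6][O:1][S:4][C@@H:7]1c1ccc(Cl)cc1` two bonds have to be made, C7-C9 and O1-C6, and no bond has to be broken outright. As drawn, from left to right, this step is a 1,3-dipolar cycloaddition of a sulfine (a thiocarbonyl oxide) to an alkyne. This sulfine has two forms, and this step starts from the one with the larger group on carbon across from the oxygen; its barrier and reaction energy count from that form alone.

What stands at the reacting atoms of the sulfine? In `[O-:1]/[S+:4]=[CH:7]/c1ccc(Cl)cc1`, C7 carries one hydrogen and a benzene ring with chlorine para to C7, and a double bond joins C7 to S4. S4 bears a formal positive charge. O1, the other neighbour of S4, bears a formal negative charge. The two reacting ends, C7 and O1, are both attached to S4.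

What stands at the two ends of the alkyne? In `[CH:6]#[C:9]CC#N`, C6 is the terminal carbon and carries a hydrogen. C9 is the internal carbon and carries a methylene group, which in turn bears the cyano group.

Which end meets which? C7 bonds to C9, the substituted alkyne carbon, and O1 bonds to C6, the carbon with the hydrogen. At the saddle point the reacting atoms form a ring of five atoms.

What becomes of the multiple bonds? C7-S4 drops to a single bond, and C9-C6 drops from a triple to a double bond. The formal charges on S4 and O1 are absent from the product as drawn.

What does the product look like? `N#CC[C:9]1=[CH:6][O:1][S:4][C@@H:7]1c1ccc(Cl)cc1` has a five-membered ring of O1, S4, C7, C9 and C6, with oxygen and sulfur as neighbours. C7 holds a hydrogen, the chlorinated benzene ring, S4 and C9, and the drawing gives it one defined configuration.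

The level is B3LYP-D3(BJ)/def2-SVP throughout, and the kind of energy is electronic; each barrier stands above the separated molecules; no structure was relaxed in a solvent model: each such model acts on the gas-phase geometries as they are. The barrier of this step is 7.3 kcal/mol in the gas phase, 9.8 kcal/mol in a conductor-like polarizable continuum model of toluene; the shift with the change of medium is +2.5 kcal/mol. In the class as counted, 695 steps, the barrier shifts by a median of +1.7 kcal/mol, in eight of ten steps by +0.9 kcal/mol to +2.3 kcal/mol; this step, itself counted, lies above that span. As for a further step of this class, the class's rule gives that step's barrier in the conductor-like model of toluene as the one in the gas phase plus 1.7 kcal/mol, the margin being 0.8 kcal/mol, the farthest that the span runs from its median; the margin speaks of the shift alone and leaves open whether the continuum model is right. For the step at hand, 7.3 kcal/mol plus 1.7 kcal/mol gives 9.0 kcal/mol; in the conductor-like model of toluene the calculation finds 9.8 kcal/mol; the two lie 0.8 kcal/mol apart, inside the margin; had nothing been added, 2.5 kcal/mol would lie between the two; the margin goes by the span's longer side, so a step past the end that lies nearer the median may still be inside it. Oxidised sulfur needs a larger basis than def2-SVP. This step's gas-phase barrier is better taken from ωB97M-V/def2-TZVP, which on the same geometries gives 17.4 kcal/mol.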